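Every bond stays in place on both sides of the step, and the structure you draw at the start is the structure you draw at the end. Take compound P, `C(C)(NC(c1[n:6][c:3]([c:2]2c(ccc[cH:8]2)c1)-[c:5]1[c:4]([Cl:7])ccc[cH:1]1)=O)(C)C`, and compound Q, `c1(-c2cc(C(=O)NC3CC3)cc(F)c2C)c(F)c2[n:17]([c:15](-[c:11]3[cH:10]cnc[c:12]3[Cl:14])[n:13]n2)[cH:18]c1F`. Both geometries and energies were obtained with OrbMol v2, which is a neural network potential. Keep both drawings in front of you while we work. Each shows a rotation around the bond between two aromatic rings, through the plane. What do the axes share? Each joins a carbon of a fused ring system to a carbon of a single ring that carries a chlorine, and each fused side puts a ring nitrogen on its edge of the axis. What differs? In compound P the axis leaves the nitrogen ring of an isoquinoline, which holds a tert-butyl amide on its far side, and it meets a plain chlorophenyl ring. In compound Q the axis leaves the triazole ring of a triazolopyridine, where N17 is shared by both rings of the fused system, and it meets a chloropyridine.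

Start with compound P and walk around its axis. Of the four atoms beside the axis of compound P, N6 is bare, C2 belongs to a fused ring, C1 bears a hydrogen and C4 bears a chlorine. Going through the plane brings C2 of compound P past C1 and N6 past C4. What happens to the angle between the rings? The twist of one ring against the other of compound P reads 11° at the saddle, against about 75° before the turn and about 70° after the turn. At the saddle point the dihedral angle C2-C3-C5-C4 of compound P comes to 166°. How near do the atoms come? Where C2 of compound P passes C1, the nearest approach is H8···H1 at 1.64 Å. Where N6 of compound P passes C4, N6···Cl7 closes to 2.81 Å at the saddle point. And the frame around the axis? The angle C2-C3-C5 of compound P is 120° before the turn, 127° at the saddle point and 121° after the turn. C3-C5 of compound P goes from 1.49 Å before the turn to 1.51 Å in the transition state and to 1.49 Å after the turn.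

Now turn to compound Q and ask the same questions in the same order. Around C15-C11 of compound Q, C12 bears a chlorine, C10 bears a hydrogen, N17 belongs to a fused ring and N13 is bare. At the transition state N17 of compound Q faces C10 and N13 faces C12. How do the rings turn here? The twist of one ring against the other of compound Q moves from about 60° through 0° at the transition state to about 60°. The torsion N17-C15-C11-C12 of compound Q is 180° at the saddle point. Which contacts stand out? At the saddle point, where N17 of compound Q meets C10, H18···H10 is down to 1.73 Å. On the edge where N13 of compound Q faces C12, the closest contact at the transition state is N13···Cl14 at 2.88 Å. What does the frame do? The angle C15-C11-C10 of compound Q reads 122° in the transition state, against 120° before the turn and 120° after the turn. C15-C11 of compound Q is 1.47 Å at all three points.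

How far up does each path go? Counting starts at the starting minimum, in gas-phase electronic energy. The paths give a climb of 17.6 kcal/mol to the saddle point for compound P and a 7.0 kcal/mol barrier for compound Q. One starting conformer of each molecule was followed. Where do the paths finish? The end of compound P lies at 0.0 kcal/mol against the start, which counts as level. The end of compound Q lies at 0.0 kcal/mol against the start, which counts as level. Each molecule has one located transition state here, and more may exist. Whose numbers stand behind all this? The potential stands in for ωB97M-V in def2-TZVPD. Which of the pair sits on top? Compound P has the higher barrier, 10.6 kcal/mol above that of compound Q. Before you pin that gap on the axis, look back at the drawings, at the amide of compound P and the fluorines of compound Q, all of them away from the axis. These are different molecules, so a gap in barrier need not come from the axis alone.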